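Bonds to make in `O=c1o[cH:6][c:3](Cl)[cH:5][cH:7]1.COC(=O)[C:1]#[C:9]C(F)(F)F>>COC(=O)[C:1]1=[C:9](C(F)(F)F)[C@@H:7]2C(=O)O[C@H:6]1[C:3](Cl)=[CH:5]2`: C7-C9 and C6-C1. The step drawn here, read from left to right, is a Diels-Alder reaction of a 2-pyrone with an alkyne.

Now the partners, one at a time. The ring compound is `O=c1o[cH:6][c:3](Cl)[cH:5][cH:7]1`, a six-membered ring of five carbons and one oxygen, with the carbonyl carbon bonded directly to that ring oxygen. Going round from the carbonyl carbon, the ring runs through C7, C5, C3 and C6 to the ring oxygen. C7-C5 and C3-C6 are drawn as double bonds, and C5-C3 is the single bond linking them. These four carbons are the diene of the ring.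

Next, what sits at its two ends. C6 carries one hydrogen and is bonded to the ring oxygen. C7 carries one hydrogen and is bonded to the carbonyl carbon. The chlorine stands on C3, the neighbour of C6, and C5, the neighbour of C7, carries a hydrogen.

The other partner is `COC(=O)[C:1]#[C:9]C(F)(F)F`, an alkyne with C1 and C9 as its two carbons. C1 carries the methyl ester group and C9 carries the trifluoromethyl group. Neither the two alkyne carbons nor the two diene ends are alike, so the drawing pairs particular ends: C9, with its trifluoromethyl group, goes to C7, beside the ring carbonyl, and C1, with its ester group, goes to C6, beside the ring oxygen.

The product is `COC(=O)[C:1]1=[C:9](C(F)(F)F)[C@@H:7]2C(=O)O[C@H:6]1[C:3](Cl)=[CH:5]2`. Reading the bonds off it, C7-C9 forms and C6-C1 forms, which closes a six-membered carbon ring through C1, C9, C7, C5, C3 and C6. No bond on the list breaks. The remaining changes are changes of order. C7-C5 drops to a single bond, C3-C6 drops to a single bond, and C5-C3 rises to a double bond. C9-C1 goes from a triple bond to a double bond. The substituents stay where they were: the ester group on C1, the trifluoromethyl group on C9, the chlorine on C3. The carbonyl carbon and the ring oxygen now form a two-atom lactone bridge linking C7 and C6. Each of those two carbons ends up with four different neighbours and keeps its hydrogen.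

A bond's progress is the share made of its change in Wiberg bond order from end to end of the path; the energies, electronic, in the gas phase, at B3LYP-D3(BJ)/def2-SVP, count from the complex of the two partners. 19.7 kcal/mol up to the saddle point, -38.2 kcal/mol from end to end of the path. At the saddle point C7-C9 measures 2.23 Å (bond order 0.32) and C6-C1 measures 2.28 Å (bond order 0.28). At the saddle point the two forming bonds have come 30% of their way on the mean; its class, 157 steps computed alike, has a median of 33%, with eight of ten from 31% to 35%: this step lies at the lower edge of that span, within a point of its end. Cut in two at their median reaction energy, -31.9 kcal/mol, these steps part so: the more downhill half has its saddle points at a median of 32%, the other half at 34%: in this class the bonds have come less far at the saddle points of the more downhill steps; this step is of the more downhill half. Three classes, computed alike and ordered by their median reaction energies, each with that median and, behind it, the median of how far the bonds have come at its saddle points: a 1,3-dipolar cycloaddition of a nitrile imine to an alkene, 281 steps: -56.1 kcal/mol, 23%; this step's class, 157 steps: -31.9 kcal/mol, 33%; an uncatalysed transfer of two hydrogens from an alcohol to a carbonyl group, 93 steps: +5.8 kcal/mol, 51%. On a next step of this step's class allow for 2 points to either side of the class's median: eight of ten or more of its steps lie within that; less far the more downhill that next step is.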